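I start from the bonds in `CS/[CH:9]=[CH:4]/[CH:3]=[CH2:8].c1coc(C[CH:5]=[O:2])n1>>CS[C@@H:9]1[CH:4]=[CH:3][CH2:8][C@@H:5](Cc2ncco2)[O:2]1`: C8-C5 and C9-O2 have to be made. No pair of bonded atoms comes apart. C5-O2 drops to a single bond. C8-C3 drops to a single bond. C4-C9 drops to a single bond. C3-C4 rises to a double bond. C9 carries the sulfur with its methyl group. C5 is the aldehyde carbon, and a methylene links it to the oxazole ring. In the product, C9, C4, C3, C8, C5 and O2 make up a ring of six atoms.

As drawn, from left to right, this step is a hetero-Diels-Alder reaction of a diene with a heterodienophile.

I have the structures. Now I turn to the path. At the saddle point the reacting atoms form a ring of six atoms, and the shape is exo. That saddle point and the minima on both sides were optimised at B3LYP-D3(BJ)/def2-SVP. Every other level here is a single point on those geometries. I have three questions. How high is the barrier at each level? What is the reaction energy at each level? How far does each barrier lie from the one at the level of the geometries?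

Unless the sentence names something else, read every energy as electronic energy at B3LYP-D3(BJ)/def2-SVP in the gas phase and every barrier as measured from the separated molecules. I begin with the level of the geometries, which has a barrier of 10.1 kcal/mol above the separated molecules, in electronic energy at B3LYP-D3(BJ)/def2-SVP in the gas phase. Next comes a barrier of 20.6 kcal/mol above the separated molecules, in electronic energy at B3LYP/6-31G(d)//B3LYP-D3(BJ)/def2-SVP in the gas phase. I take another functional and basis set, and the calculation gives a barrier of 12.1 kcal/mol above the separated molecules, in electronic energy at PBE0-D3(BJ)/def2-TZVP//B3LYP-D3(BJ)/def2-SVP in the gas phase. My final single point yields a barrier of 17.4 kcal/mol above the separated molecules, in electronic energy at M06-2X/def2-TZVP//B3LYP-D3(BJ)/def2-SVP in the gas phase.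

Now I look at the two ends of the path. I start again with the level of the geometries, and I find a -31.4 kcal/mol reaction energy between the separate, relaxed molecules of the two sides, in electronic energy at B3LYP-D3(BJ)/def2-SVP in the gas phase. The second entry is a -22.3 kcal/mol reaction energy between the separate, relaxed molecules of the two sides, in electronic energy at B3LYP/6-31G(d)//B3LYP-D3(BJ)/def2-SVP in the gas phase. The third entry is a -33.5 kcal/mol reaction energy between the separate, relaxed molecules of the two sides, in electronic energy at PBE0-D3(BJ)/def2-TZVP//B3LYP-D3(BJ)/def2-SVP in the gas phase. I finish this set with a -31.8 kcal/mol reaction energy between the separate, relaxed molecules of the two sides, in electronic energy at M06-2X/def2-TZVP//B3LYP-D3(BJ)/def2-SVP in the gas phase.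

That leaves my third question, and I keep the same order of levels. Going from B3LYP-D3(BJ)/def2-SVP to B3LYP/6-31G(d)//B3LYP-D3(BJ)/def2-SVP, in electronic energy in the gas phase, raises the barrier, counted from the separated molecules, by 10.5 kcal/mol. Then, going from B3LYP-D3(BJ)/def2-SVP to PBE0-D3(BJ)/def2-TZVP//B3LYP-D3(BJ)/def2-SVP, in electronic energy in the gas phase, raises the barrier, counted from the separated molecules, by 2.0 kcal/mol. And for my final level, going from B3LYP-D3(BJ)/def2-SVP to M06-2X/def2-TZVP//B3LYP-D3(BJ)/def2-SVP, in electronic energy in the gas phase, raises the barrier, counted from the separated molecules, by 7.3 kcal/mol.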